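`Cl[C:4]1=[C:8](c2ccccn2)[O:7][C:10](=[O:2])[C:6]1=[O:9]>>[O+:2]#[C-:10].Cl[C:4]([C:8](c1ccccn1)=[O:7])=[C:6]=[O:9]`

`Fc1ccc([C:8]2=[C:4](Cl)[C:6](=[O:9])[C:10](=[O:2])[O:7]2)cc1>>[O+:2]#[C-:10].Fc1ccc([C:8](=[O:7])[C:4](Cl)=[C:6]=[O:9])cc1`

The two reactions shown share their class: either one, taken from left to right as drawn, is a loss of carbon monoxide from a furan-2,3-dione to an alpha-oxoketene.

The 2-pyridyl member and the 4-fluorophenyl member share one core. On the left-hand side of each stands one molecule with a five-membered ring of C4, C8, O7, C10 and C6; C4 bears chlorine, C10 bears O2 as a carbonyl oxygen, and C6 bears O9 likewise. On the right-hand side of each stand two molecules: carbon monoxide, made up of C10 and O2, and an open chain running from O7 through C8 and C4 to C6 and O9. Two bonds of the ring are gone there, O7-C10 and C10-C6, and C10 is bonded to O2 alone. No bond on the right-hand side joins a pair of atoms that is unbonded on the left-hand side; what it has new are changes of drawn order. O7-C8 rises to a double bond, and C6-C4 rises to a double bond. C4-C8 drops to a single bond. C10-O2, double on the left-hand side, is a triple bond on the right-hand side. The one group that is changed stands on C8: a pyridine ring bonded through the carbon next to its nitrogen in the 2-pyridyl member, a benzene ring with fluorine opposite the point of attachment in the 4-fluorophenyl member. On both sides of each reaction this group is bonded directly to C8, an atom whose bonds change.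

Lower means more negative or less positive, and a lower member is named only where the two differ by more than 1.0 kcal/mol; one definition serves both members: right-hand side less left-hand side, taken between the separate, relaxed molecules of the two sides; the structures of reactants and products were optimised once, at B3LYP-D3(BJ)/def2-SVP, and their harmonic frequencies come from that level too; the reaction energies compared come from the single level B3LYP-D3(BJ)/def2-SVP, for the gas phase; the conditions behind a free energy are an ideal gas at 1 atm for each molecule, and 298.15 K; two product molecules have more free motion than the one reactant had, and only the free energy counts that gain of entropy. In electronic energy, 27.8 kcal/mol is computed as the reaction energy of the 2-pyridyl member, 29.0 kcal/mol as that of the 4-fluorophenyl member, so that the 2-pyridyl member lies 1.2 kcal/mol lower. In free energy the 2-pyridyl member shows a reaction energy of 11.3 kcal/mol, the 4-fluorophenyl member one of 13.3 kcal/mol: a difference of 2.0 kcal/mol, and the 2-pyridyl member lies lower. Subtracting the 2-pyridyl member's reaction energy from the 4-fluorophenyl member's gives the energy of a formal exchange: the 4-fluorophenyl member's reaction forwards, the 2-pyridyl member's backwards. Between electronic energy and free energy the shifts in reaction energy are -16.5 kcal/mol for the 2-pyridyl member, -15.7 kcal/mol for the 4-fluorophenyl member; the difference reads +1.2 kcal/mol in electronic energy and +2.0 kcal/mol in free energy and so changes by 0.8 kcal/mol. For 341 pairs from 235 reactions of the class, 0.3 kcal/mol is the median size of a difference's change, 15.7 kcal/mol that of a reaction energy's shift; in eight pairs out of ten the change is 0.6 kcal/mol or less; a lower member is named in electronic energy in 196 pairs; in free energy that member stays lower in 188, gives way in none, and the call is too close in 8; this pair is part of that count. In the case of one more pair from this class, carry the difference in electronic energy over unchanged; eight times out of ten the difference in free energy lies within 0.6 kcal/mol of that; of the 196 ranked pairs the ranking survives in 188; for a single reaction energy the median shift is 15.7 kcal/mol, two times the difference's 0.3 kcal/mol or more; agreement between the two settings is counted; the accuracy of the harmonic treatment is a separate matter. Carried over unchanged, this pair's difference would be off by 0.8 kcal/mol, outside the 0.6 kcal/mol allowed; the ranking is the same both times: the 2-pyridyl member lies lower in electronic energy and in free energy.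

How often such an estimate holds was counted on some computed cases of the class; for further cases it may hold less often.

On the same geometries the more reliable ωB97M-V/def2-TZVP gives electronic reaction energies of +20.0 kcal/mol for the 2-pyridyl member and +20.5 kcal/mol for the 4-fluorophenyl member.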